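`C[C:4]([C:8](=O)[C:1](C)(CN)[CH3:5])=[CH2:2]`

Begin with the groups as you see them: the ketone carbon C8 sits between the alkene carbon C4, which bears a methyl group and the methylene end C2, and the quaternary carbon C1, which bears an aminomethyl group and two methyl groups, one of them C5 with its hydrogen H5, and you have the reaction drawn as `C[C:4]([C:8](=O)[C:1](C)(CN)[CH3:5])=[CH2:2]>>C[C:4](=[C:8]=O)[CH3:2].C[C:1](CN)=[CH2:5]`. The steps of one class all share one pattern of changing bonds between the same elements; in this step a carbon-hydrogen bond forms, a carbon-carbon bond breaks, a carbon-hydrogen bond breaks, two carbon-carbon single bonds become double bonds and a carbon-carbon double bond becomes a single bond; the members are steps that start from one molecule, taken from two public data sets and computed anew. For the class it counts which bonds change and which of them share an atom, nothing else in the molecule; no member has more than 10 non-hydrogen atoms.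

What does the drawing ask of you? Follow H5: it starts on the methyl carbon C5 and ends on the methylene carbon C2. The C5-H5 bond breaks and the C2-H5 bond forms. Which bond divides the skeleton? That is C8-C1, the bond between the carbonyl carbon and the quaternary carbon; it breaks, and one molecule becomes two. On the side of C1, the C1-C5 bond rises to a double bond. On the side of C8, the C4-C8 bond rises to a double bond and the C4-C2 bond drops to a single bond. What do you get? One product, `C[C:4]([CH3:2])=[C:8]=O`, is a ketene, and its C2 is now a methyl carbon. The other, `[CH2:5]=[C:1](C)CN`, is an allylic amine, and its C5 is now a methylene end. And the saddle point between them and the reactant? There the reacting atoms form a ring of six atoms.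

Geometries from B3LYP-D3(BJ)/def2-SVP; on them electronic energies in the gas phase, barriers from the minimum at the reactant end of the path. The barrier of this step: 65.0 kcal/mol at M06-2X/def2-TZVP; 66.5 kcal/mol at ωB97M-V/def2-TZVP; the move, +1.5 kcal/mol. That move has a median of +1.3 kcal/mol in its class (50 steps computed alike) and runs from -0.1 kcal/mol to +2.0 kcal/mol in eight of ten: this step lies inside that span. The class's median move, +1.3 kcal/mol, is smaller than the allowance, so it is the allowance that counts; for a next step computed alike expect the barrier at ωB97M-V/def2-TZVP within 1.4 kcal/mol of its barrier at M06-2X/def2-TZVP plus the class's median: in the class itself that held for eight of ten or more of the steps. Taken as it is, this step's barrier at M06-2X/def2-TZVP misses the one at ωB97M-V/def2-TZVP by 1.5 kcal/mol; the class's median added gives a sum of 66.3 kcal/mol, 0.2 kcal/mol away: within the allowance. The 50 steps counted include this step.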